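At the reactant end of the path the atoms stand as drawn in `C[Se@@:7]([CH2:8][C:1](Cc1ccccc1)=[CH2:5])=[O:4]`. The whole step, with its labels, is `C[Se@@:7]([CH2:8][C:1](Cc1ccccc1)=[CH2:5])=[O:4]>>C[Se:7][O:4][CH2:5][C:1](Cc1ccccc1)=[CH2:8]`. As drawn, from left to right, this step is a [2,3]-sigmatropic rearrangement of an allylic sulfoxide or selenoxide (the Mislow-Evans type).

In the reactant the selenium atom Se7 carries three groups: a methyl group, the oxygen O4 and the methylene carbon C8. C8 is bonded to C1, and C1 carries a benzyl group and a double bond to the methylene end C5. O4 and C5 are not bonded, and three atoms, Se7, C8 and C1, lie between them in the chain. In the product `C[Se:7][O:4][CH2:5][C:1](Cc1ccccc1)=[CH2:8]`, O4 is bonded to C5 and stays bonded to Se7, whose methyl group is unchanged, while the double bond at C1 now ends at C8.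

Reading the two structures against each other, C5-O4 forms and C8-Se7 breaks. C1-C8 rises to a double bond, C5-C1 drops to a single bond, and Se7-O4 drops to a single bond. The two methylene carbons thus trade places: C8 goes from a single bond to selenium to the double bond, C5 from the double bond to a single bond to oxygen. The benzyl group and the methyl group on selenium take part in none of these changes. O4, Se7, C8, C1 and C5 are the reacting atoms, and at the transition state they form a ring of five atoms.

What the drawings leave open is how high the path climbs and where along it the transition state lies. Energies are given in electronic energy at B3LYP-D3(BJ)/def2-SVP in the gas phase and a barrier is counted from the minimum at the reactant end of the path, unless something else is named. By bond order is meant the Wiberg bond order in the IAO basis, by charge the IAO charge.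

The distances to watch are C5-O4 and C8-Se7, and the point at 3% of the stretch of the path in which the bonds change has an electronic energy at B3LYP-D3(BJ)/def2-SVP in the gas phase of 2.8 kcal/mol above the minimum at the reactant end of the path, with 2.65 Å for C5-O4 (bond order 0.07), 2.14 Å for C8-Se7 (0.71). Where does the transition state lie? The transition state comes at 46% of the stretch of the path in which the bonds change. How do C5-O4 and C8-Se7 stand there? The point at 46% of the stretch of the path in which the bonds change has an electronic energy at B3LYP-D3(BJ)/def2-SVP in the gas phase of 9.8 kcal/mol above the minimum at the reactant end of the path, with 2.11 Å for C5-O4 (bond order 0.34), 2.53 Å for C8-Se7 (0.40). How high does the path climb? The step has a 9.8 kcal/mol barrier at B3LYP-D3(BJ)/def2-SVP in the gas phase, in electronic energy, above the minimum at the reactant end of the path. Beside it stands an 18.4 kcal/mol barrier at ωB97M-V/def2-TZVP//B3LYP-D3(BJ)/def2-SVP in the gas phase, in electronic energy, above the minimum at the reactant end of the path. Is this transition state early or late? Early or late is judged here by the bond orders: on average the two forming and breaking bonds have come 41% of their way at the transition state (early under 40%, late over 60%), which makes it central; the place on the way, in per cent of the stretch, is a second measure. The path runs in one stage.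

Again C5-O4 and C8-Se7 are the bonds to read, and the point at 98% of the stretch of the path in which the bonds change has an electronic energy at B3LYP-D3(BJ)/def2-SVP in the gas phase of 7.7 kcal/mol below the minimum at the reactant end of the path, with 1.46 Å for C5-O4 (bond order 0.92), 2.96 Å for C8-Se7 (0.04). At 98% of that stretch the path is not yet at its end: the energy there lies 9.8 kcal/mol above the minimum at the product end of the path. The step has a reaction energy of -17.5 kcal/mol at B3LYP-D3(BJ)/def2-SVP in the gas phase, in electronic energy, between the minima at the two ends of the path.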